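`N#CC[CH:8]=[CH2:7].N#Cc1cccc([C:6](=[O:9])[O:5][OH:2])c1>>N#CC[C@H:8]1[CH2:7][O:2]1.N#Cc1cccc([C:6]([OH:9])=[O:5])c1`

`[CH2:7]=[CH2:8].N#Cc1cccc([C:6](=[O:9])[O:5][OH:2])c1>>[CH2:7]1[CH2:8][O:2]1.N#Cc1cccc([C:6]([OH:9])=[O:5])c1`

Read from left to right, both reactions drawn here are of one class: each is an epoxidation of an alkene by a peracid (the Prilezhaev reaction).

The oxidant is the same in both reactions: `N#Cc1cccc([C:6](=[O:9])[O:5][OH:2])c1`, a benzene ring that carries a cyano group and, meta to it, a peracid group. In that group, C6 is the carbonyl carbon, double-bonded to O9 and single-bonded to O5; O5 is joined to O2, and O2 carries H2. The bond changes are also shared. The O2-O5 and O2-H2 bonds break, while the C7-O2 and C8-O2 bonds form, and H2 passes to O9, where the H2-O9 bond forms. C7-C8 drops to a single bond, O5-C6 rises to a double bond, and C6-O9 drops to a single bond.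

The alkene is the partner that carries the change. In the cyanomethyl member it is `[CH2:7]=[CH:8]CC#N`, in which C7 is a methylene end and C8 bears a cyanomethyl group. In the hydrogen member it is ethylene, `[CH2:7]=[CH2:8]`, in which C8 bears a hydrogen in that position. This one group therefore sits directly on C8, an atom that gains a bond to O2. Within the cyanomethyl group, a methylene carbon separates the cyano group from C8.

The cyanomethyl member gives the epoxide `N#CC[C@H]1CO1`, and the hydrogen member gives the epoxide `C1CO1`. Each epoxide is a three-membered ring of two carbons and one oxygen. The second product of both members is the carboxylic acid `N#Cc1cccc(C(=O)O)c1`.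

No structure is optimised anew for either level: the geometries are those of B3LYP-D3(BJ)/def2-SVP; all barriers here are electronic energies in the gas phase; the two barriers have the same kind of zero: the separated molecules; which barrier is the lower is said only for gaps over 1.0 kcal/mol. The cyanomethyl member comes to a barrier of 14.0 kcal/mol at B3LYP-D3(BJ)/def2-SVP, the hydrogen member to one of 13.5 kcal/mol: 0.5 kcal/mol apart, and so too close to call. At ωB97M-V/def2-TZVP, the cyanomethyl member has a barrier of 25.0 kcal/mol and the hydrogen member one of 23.4 kcal/mol; between the two lies a gap of 1.6 kcal/mol, the hydrogen member being the lower. The barriers move by +11.0 kcal/mol for the cyanomethyl member and by +9.9 kcal/mol for the hydrogen member between B3LYP-D3(BJ)/def2-SVP and ωB97M-V/def2-TZVP; the gap between the two, counted as the hydrogen member's barrier less the cyanomethyl member's, changes from -0.5 kcal/mol to -1.6 kcal/mol, by 1.1 kcal/mol. Across 474 counted pairs of 397 reactions in this class, the median size of a barrier's move is 11.5 kcal/mol, that of a gap's move 0.7 kcal/mol; 1.3 kcal/mol or less is the move of eight gaps in ten; of the 354 pairs with a called gap at B3LYP-D3(BJ)/def2-SVP the order is the same at ωB97M-V/def2-TZVP for 334, the other way round for 2 and too close to call for 18; the class's count takes in this pair too. When a further pair of the class is taken up, the gap at ωB97M-V/def2-TZVP is estimated as the gap at B3LYP-D3(BJ)/def2-SVP, plus or minus 1.3 kcal/mol in eight cases of ten; the barriers themselves move at least twice as far: 11.5 kcal/mol in the median against 0.7 kcal/mol; none of these numbers says how accurate either level is. The gap of this pair moves by 1.1 kcal/mol, which lies within the 1.3 kcal/mol that covers eight cases of ten; and an order that cannot be called at B3LYP-D3(BJ)/def2-SVP is called at ωB97M-V/def2-TZVP: the lower barrier is the hydrogen member's.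

How often such an estimate holds was counted on some computed cases of the class; for further cases it may hold less often.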